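`[CH:4]#[N+:9][NH-:5].COC(=O)C[C:7]#[C:3]C`

C4-C3 and N5-C7 are the two bonds to be made in `[CH:4]#[N+:9][NH-:5].COC(=O)C[C:7]#[C:3]C>>COC(=O)C[c:7]1[nH:5][n:9][cH:4][c:3]1C`. C4 and N5 are the two ends of `[CH:4]#[N+:9][NH-:5]`, C3 and C7 are the carbons of the triple bond in the partner, and N9 stays between C4 and N5 in the ring of five atoms that closes.

Which atom carries the change? The second reaction is `[CH:4]#[N+:9][NH-:5].CC(=O)c1ccc([C:7]#[C:3]C)cc1>>CC(=O)c1ccc(-[c:7]2[nH:5][n:9][cH:4][c:3]2C)cc1`. The three-atom partner and the methyl group on C3 are the same in both reactions. The group on C7 is what differs: (methoxycarbonyl)methyl in one member, 4-acetylphenyl in the other. C7 takes on a new bond, N5-C7, and the group stands directly on that atom.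

How high are the two barriers, and does the exchange at C7 move them at all? Unless something else is named, barriers are counted from the complex of the two partners and given in electronic energy, in the gas phase, at ωB97M-V/def2-TZVP//B3LYP-D3(BJ)/def2-SVP. In the calculation, going from the (methoxycarbonyl)methyl member to the 4-acetylphenyl member lowers the barrier in electronic energy above the complex of the two partners at ωB97M-V/def2-TZVP//B3LYP-D3(BJ)/def2-SVP in the gas phase by 1.3 kcal/mol, from 16.2 kcal/mol to 14.9 kcal/mol.

The exchange was made at C7, and the bond to ask about next is N5-C7. What length does it have at each transition state? N5-C7 at the transition state of the 4-acetylphenyl member, 2.50 Å, is longer than that bond at the transition state of the (methoxycarbonyl)methyl member, 2.34 Å.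

What of the other new bond, C4-C3, on the carbon that carries the methyl group? In the optimised structures, C4-C3 at the transition state of the (methoxycarbonyl)methyl member, 2.36 Å, is longer than that bond at the transition state of the 4-acetylphenyl member, 2.28 Å.

Lengths are one measure, and the share of change in bond order is another. Bond orders are Wiberg bond orders in the IAO basis, at B3LYP-D3(BJ)/def2-SVP. How far have the two forming bonds come? On the computed bond orders, the mean share of their change in bond order that the two forming bonds have made at the transition state of the (methoxycarbonyl)methyl member, 17%, and that at the transition state of the 4-acetylphenyl member, 16%, are about the same. As for the place on the path, the transition state is early in both members.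

How evenly do N5-C7 and C4-C3 change? Computed for the pair, the synchronicity at the transition state of the (methoxycarbonyl)methyl member, 0.98, is larger than that at the transition state of the 4-acetylphenyl member, 0.83. Within the (methoxycarbonyl)methyl member, at the transition state of the (methoxycarbonyl)methyl member, C4-C3 and N5-C7 are about equally far along.

Where does the step end, once the ring is closed? Both products are drawn with the same ring and differ in the group on C7. For these closed products, the calculation finds that the reaction energy in electronic energy between the minima at the two ends of the path at ωB97M-V/def2-TZVP//B3LYP-D3(BJ)/def2-SVP in the gas phase for the (methoxycarbonyl)methyl member, -104.3 kcal/mol, and that for the 4-acetylphenyl member, -103.6 kcal/mol, are about the same.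

Which distance at the transition state goes with the barrier in this pair?

In this pair the lower barrier in electronic energy above the complex of the two partners at ωB97M-V/def2-TZVP//B3LYP-D3(BJ)/def2-SVP in the gas phase goes with the shorter C4-C3 distance at the transition state.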